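What sits on the reacting atoms? The drawing has to answer that first: `C[C:7](=O)[C@@:1]1(C)[CH:9]=[CH:4][C:3](c2ccco2)=[CH:6]1>>C[C:7](=O)[C@H:6]1[C:1](C)=[CH:9][CH:4]=[C:3]1c1ccco1`. On the left, the acetyl carbon C7 sits on C1, beside a methyl group. The neighbouring carbon C6 carries one hydrogen and a double bond to C3, and C3 bears the furan ring. The carbocycle has five members. What must change? C7-C1 breaks and C7-C6 forms. C1-C9 and C3-C4 rise to double bonds, while C6-C3 and C4-C9 drop to single bonds.

As drawn, from left to right, this step is a [1,5]-sigmatropic shift of an acyl group around a cyclopentadiene ring.

What could be said of the climb from the structures alone? The forecaster reasoned that the carbonyl pi system could accept electron density from the diene in the bridging geometry. It expected this to stabilize the transition state compared with a simple alkyl migration. It also reasoned that the quaternary centre at C1 should raise the starting point and ease the departure of the acetyl group. And the far end of the step? The forecaster expected a downhill reaction. It reasoned that the methyl group on the new alkene carbon C1 should stabilize the diene. It also expected the furyl group to conjugate more effectively from a terminal diene carbon.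

What has to be agreed before any height means anything? Barriers are counted from the reactant at its lowest located minimum; unless something else is named they are given in electronic energy, in the gas phase, at ωB97M-V/def2-TZVP//B3LYP-D3(BJ)/def2-SVP. The saddle point then stands at a barrier of 21.6 kcal/mol in electronic energy above the reactant at its lowest located minimum at ωB97M-V/def2-TZVP//B3LYP-D3(BJ)/def2-SVP in the gas phase. The blind forecast of 22.0 kcal/mol for the barrier in electronic energy above the reactant at its lowest located minimum at ωB97M-V/def2-TZVP//B3LYP-D3(BJ)/def2-SVP in the gas phase came out 0.4 kcal/mol too high, which counts as a hit.

Is bare electronic energy enough? Zero-point energy is the vibrational energy that a molecule keeps even in its lowest vibrational state. With that term included, the calculation has a barrier of 20.7 kcal/mol in electronic energy with zero-point energy above the reactant at its lowest located minimum at ωB97M-V/def2-TZVP//B3LYP-D3(BJ)/def2-SVP in the gas phase. Enthalpy is the next question, and the answer is a barrier of 20.5 kcal/mol in enthalpy above the reactant at its lowest located minimum at ωB97M-V/def2-TZVP//B3LYP-D3(BJ)/def2-SVP in the gas phase. Free energy comes next, with a barrier of 21.4 kcal/mol in free energy (harmonic, 1 atm) above the reactant at its lowest located minimum at ωB97M-V/def2-TZVP//B3LYP-D3(BJ)/def2-SVP in the gas phase. Does the handling of low modes matter? The calculation brings a barrier of 21.1 kcal/mol in free energy (low modes after Grimme, 1 atm) above the reactant at its lowest located minimum at ωB97M-V/def2-TZVP//B3LYP-D3(BJ)/def2-SVP in the gas phase. And the standard state? For the harmonic treatment there is a barrier of 21.4 kcal/mol in free energy (harmonic, 1 M) above the reactant at its lowest located minimum at ωB97M-V/def2-TZVP//B3LYP-D3(BJ)/def2-SVP in the gas phase. For the low modes there is a barrier of 21.1 kcal/mol in free energy (low modes after Grimme, 1 M) above the reactant at its lowest located minimum at ωB97M-V/def2-TZVP//B3LYP-D3(BJ)/def2-SVP in the gas phase.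

From where else can the count begin? The end of the path itself offers a zero of its own. From there the saddle point stands at a barrier of 20.8 kcal/mol in electronic energy above the minimum at the reactant end of the path at ωB97M-V/def2-TZVP//B3LYP-D3(BJ)/def2-SVP in the gas phase.

Where does the step lead? The calculation first has a -6.5 kcal/mol reaction energy in electronic energy between the minima at the two ends of the path at B3LYP-D3(BJ)/def2-SVP in the gas phase. It also has a -5.2 kcal/mol reaction energy in electronic energy between the minima at the two ends of the path at ωB97M-V/def2-TZVP//B3LYP-D3(BJ)/def2-SVP in the gas phase. It further has a -4.3 kcal/mol reaction energy in electronic energy between the separate, relaxed molecules of the two sides at ωB97M-V/def2-TZVP//B3LYP-D3(BJ)/def2-SVP in the gas phase. The blind forecast of -5.0 kcal/mol for the reaction energy in electronic energy between the separate, relaxed molecules of the two sides at ωB97M-V/def2-TZVP//B3LYP-D3(BJ)/def2-SVP in the gas phase came out 0.7 kcal/mol too low, which counts as a hit.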